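`CC(=O)/[CH:7]=[N+:4](/C)[O-:5].C/[CH:9]=[CH:2]\OC(F)(F)F`

Start with the ring of five reacting atoms at the saddle point, C7, N4, O5, C2 and C9, in this step: `CC(=O)/[CH:7]=[N+:4](/C)[O-:5].C/[CH:9]=[CH:2]\OC(F)(F)F>>CC(=O)[C@@H:7]1[N:4](C)[O:5][C@@H:2](OC(F)(F)F)[C@H:9]1C`. As drawn, from left to right, this step is a 1,3-dipolar cycloaddition of a nitrone to an alkene.

Read the drawing with me. C7 carries the acetyl group and is double-bonded to N4, which bears a methyl group, a formal plus charge and O5 with a formal minus charge. On the other partner, C9 carries a methyl group and C2 the trifluoromethoxy group. What has to happen? C7-C9 forms and O5-C2 forms, while C7-N4 and C9-C2 each drop to a single bond. The transition state is endo, with the acetyl carbonyl group s-trans to the reacting C7-N4 double bond.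

The saddle point and the minima on both sides were optimised at B3LYP-D3(BJ)/def2-SVP in gas phase, and each further level you meet here is a single point on those structures. Two questions are open. How high is the barrier at the geometry's own level? How far does that number differ from level to level?

What follows is electronic energy at B3LYP-D3(BJ)/def2-SVP in the gas phase, with each barrier counted from the separated molecules, wherever nothing else is named. The step costs a barrier that comes to 9.9 kcal/mol above the separated molecules, in electronic energy at B3LYP-D3(BJ)/def2-SVP in the gas phase. Beside it stands a -33.7 kcal/mol reaction energy between the separate, relaxed molecules of the two sides, in electronic energy at B3LYP-D3(BJ)/def2-SVP in the gas phase.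

What does the dispersion term do here? At B3LYP-D3(BJ)/def2-SVP, in electronic energy, the D3(BJ) dispersion term lowers the barrier, counted from the separated molecules, by 10.3 kcal/mol.

Now take that term out of the level's name and keep the basis set. This single point yields a barrier that comes to 20.2 kcal/mol above the separated molecules, in electronic energy at B3LYP/def2-SVP//B3LYP-D3(BJ)/def2-SVP in the gas phase. With it comes a -25.2 kcal/mol reaction energy between the separate, relaxed molecules of the two sides, in electronic energy at B3LYP/def2-SVP//B3LYP-D3(BJ)/def2-SVP in the gas phase.

What about another basis set? The next name is B3LYP/6-31G(d), which brings a barrier that comes to 19.8 kcal/mol above the separated molecules, in electronic energy at B3LYP/6-31G(d)//B3LYP-D3(BJ)/def2-SVP in the gas phase. Put against the starting level, with B3LYP-D3(BJ)/def2-SVP as the reference, B3LYP/6-31G(d)//B3LYP-D3(BJ)/def2-SVP gives a barrier, counted from the separated molecules, that is 9.9 kcal/mol higher, in electronic energy in the gas phase. Its companion is a -26.6 kcal/mol reaction energy between the separate, relaxed molecules of the two sides, in electronic energy at B3LYP/6-31G(d)//B3LYP-D3(BJ)/def2-SVP in the gas phase.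

Turn next to M06-2X/def2-TZVP. Here you find a barrier that comes to 16.1 kcal/mol above the separated molecules, in electronic energy at M06-2X/def2-TZVP//B3LYP-D3(BJ)/def2-SVP in the gas phase. How large is the shift? With B3LYP-D3(BJ)/def2-SVP as the reference, M06-2X/def2-TZVP//B3LYP-D3(BJ)/def2-SVP gives a barrier, counted from the separated molecules, that is 6.2 kcal/mol higher, in electronic energy in the gas phase. The two sides of the reaction are separated by a -36.8 kcal/mol reaction energy between the separate, relaxed molecules of the two sides, in electronic energy at M06-2X/def2-TZVP//B3LYP-D3(BJ)/def2-SVP in the gas phase.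

On to ωB97M-V/def2-TZVP, which gives a barrier that comes to 15.0 kcal/mol above the separated molecules, in electronic energy at ωB97M-V/def2-TZVP//B3LYP-D3(BJ)/def2-SVP in the gas phase. Its shift reads like this: with B3LYP-D3(BJ)/def2-SVP as the reference, ωB97M-V/def2-TZVP//B3LYP-D3(BJ)/def2-SVP gives a barrier, counted from the separated molecules, that is 5.1 kcal/mol higher, in electronic energy in the gas phase. The same single points yield a -39.3 kcal/mol reaction energy between the separate, relaxed molecules of the two sides, in electronic energy at ωB97M-V/def2-TZVP//B3LYP-D3(BJ)/def2-SVP in the gas phase.

One name remains, ωB97X-D/def2-SVP, and with it you meet a barrier that comes to 11.7 kcal/mol above the separated molecules, in electronic energy at ωB97X-D/def2-SVP//B3LYP-D3(BJ)/def2-SVP in the gas phase. Next to that stands a -41.6 kcal/mol reaction energy between the separate, relaxed molecules of the two sides, in electronic energy at ωB97X-D/def2-SVP//B3LYP-D3(BJ)/def2-SVP in the gas phase. And the shift? With B3LYP-D3(BJ)/def2-SVP as the reference, ωB97X-D/def2-SVP//B3LYP-D3(BJ)/def2-SVP gives a barrier, counted from the separated molecules, that is 1.8 kcal/mol higher, in electronic energy in the gas phase.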